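Which bonds change in the step `Cc1nc(N)ccc1CNC(=O)[C@@H]1C=CCn2c(=O)n([CH:5]CNC3CCCCC3)c(=O)n21.N#C[CH:6]=[CH2:4]>>Cc1nc(N)ccc1CNC(=O)[C@@H]1C=CCn2c(=O)n([C@@H:5](CNC3CCCCC3)[CH2:4][CH:6]C#N)c(=O)n21`, and how high is its barrier?

C5-C4 is the one bond that forms, and no bond breaks as drawn. C4-C6 drops to a single bond. The step is an attack of a carbon radical on an alkene bearing an acceptor group.

In the substrate, C5 is the radical carbon. It carries one hydrogen, a ring nitrogen flanked by two carbonyl groups, and a methylene group bonded to the nitrogen of the cyclohexylamino unit. In the acrylonitrile, C4 is the unsubstituted methylene carbon and C6 bears the cyano group. The drawn product puts the new bond on C4, and C6 is the radical carbon there, bonded to the cyano group.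

How long is the forming bond at the saddle point, and how much has the alkene bond changed there? The computed saddle point has C5-C4 at 2.31 Å in the transition state and C4-C6 at 1.35 Å at the transition state. Beside that picture stand C4-C6 at 1.33 Å at the path's reactant end and C4-C6 at 1.49 Å at the path's end. The new bond itself comes to C5-C4 at 1.55 Å at the product end.

How high is the barrier to this addition, and where does the step finish in energy? OrbMol v2 (a neural network potential) provided both energies and geometries. For the energies, gas-phase free energy (298 K, 1 atm, Grimme's treatment of low modes) is meant, counted from the partners' complex. For this step the calculation finds a barrier that comes to 5.7 kcal/mol. The step closes with a -22.0 kcal/mol reaction energy between the two end minima. Only one starting arrangement and conformer of the partners was followed. The potential was trained to match ωB97M-V/def2-TZVPD.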